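`C[NH:5][C@@H:7](C)[C:9](C)(C)[O:4]N`

Notes to self on a double swap. Start from the bonds: C9-N5 and C7-O4 are the new bonds, while C9-O4 and C7-N5 are lost. Which other reactions change the same four bonds, and what do their barriers say about this one?

The case itself. The reactant is `C[NH:5][C@@H:7](C)[C:9](C)(C)[O:4]N` and the product is `C[NH:5][C:9](C)(C)[C@@H:7](C)[O:4]N`. In the reactant the methylamino nitrogen N5 is bonded to C7, the stereocentre that carries one methyl group, and the aminooxy oxygen O4 is bonded to the neighbouring C9, which carries two methyl groups. In the product the two heteroatoms have traded carbons: N5 is attached to C9 and O4 to C7. C7 and C9 stay bonded throughout, as drawn. The reacting atoms N5, C7, C9 and O4 form a ring of four atoms at the transition state. Nothing leaves the molecule and nothing joins it, so reactant and product are isomers.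

Now the class, and what holds it together. The members of the class share this much: C9-N5 and C7-O4 form, and C9-O4 and C7-N5 break, from one reactant molecule, in the RGD1 data set, computed anew at B3LYP-D3(BJ)/def2-SVP. Nothing else is shared by rule. The numbers of the class are counted over the 52 reactions of this class from the RGD1 data set that we have computed anew, each with a path of our own that joins its two ends.

Before I write down an energy, the convention: energies are given in electronic energy at ωB97M-V/def2-TZVP//B3LYP-D3(BJ)/def2-SVP in the gas phase, unless something else is named, and a barrier is counted from the minimum at the reactant end of the path. Over those reactions the calculations give a median barrier of the class of 80.5 kcal/mol in electronic energy above the minimum at the reactant end of the path. That median is my anchor; it is a median and not this reaction's barrier.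

How does the card do for my reaction when my reaction is kept out of the count? Here the class card's estimate of 80.6 kcal/mol for the barrier in electronic energy above the minimum at the reactant end of the path at ωB97M-V/def2-TZVP//B3LYP-D3(BJ)/def2-SVP in the gas phase, made without this reaction, came out 6.2 kcal/mol too high. How good is the card in its own test? That test yields a mean absolute error of 4.8 kcal/mol for the card's own estimate of the barrier in electronic energy (the median of the other members), each member left out in turn. Also worth noting: for 31% of the members the left-out estimate lies within two kcal/mol of the calculated barrier.

Now the reaction's own energies. For the swap in this molecule the calculation finds a 74.4 kcal/mol barrier in electronic energy above the minimum at the reactant end of the path at ωB97M-V/def2-TZVP//B3LYP-D3(BJ)/def2-SVP in the gas phase. The two isomers are separated by a reaction energy of -2.5 kcal/mol in electronic energy between the minima at the two ends of the path at ωB97M-V/def2-TZVP//B3LYP-D3(BJ)/def2-SVP in the gas phase.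

Lengths next, bond by bond, with the card's value beside the optimised saddle point. The saddle point has C9-N5 at 1.68 Å and C7-O4 at 2.52 Å and C9-O4 at 2.44 Å and C7-N5 at 1.58 Å at the transition state. For the new bond to nitrogen, the class card's estimate of 1.69 Å for C9-N5 at the transition state, made without this reaction, came out 0.01 Å too long. For the new bond to oxygen, the class card's estimate of 2.27 Å for C7-O4 at the transition state, made without this reaction, came out 0.25 Å too short. For the old bond to oxygen, the class card's estimate of 2.32 Å for C9-O4 at the transition state, made without this reaction, came out 0.12 Å too short. For the old bond to nitrogen, the class card's estimate of 1.68 Å for C7-N5 at the transition state, made without this reaction, came out 0.10 Å too long. How wide is the spread of the nitrogen contact in the class? Beside a median C9-N5 length of 1.69 Å at the transition states of the class the card has a 90th-percentile C9-N5 length of 2.26 Å.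

Both oxygen contacts are in play at the saddle point; which of them is the longer one? In the optimised geometry C7-O4 at the transition state, 2.52 Å, is longer than C9-O4, 2.44 Å.

Last question: how far has each of the four bonds come at that point? For the wording, bond orders are Wiberg bond orders in the IAO basis, at B3LYP-D3(BJ)/def2-SVP. On the oxygen side, C9-O4 is further along than C7-O4 at the transition state. On the nitrogen side, at the transition state, C7-N5 is less advanced than C9-N5. Comparing the two bonds at C9, C9-O4 is further along than C9-N5 at the transition state. Comparing the two bonds at C7, C7-N5 is further along than C7-O4 at the transition state. As for where the saddle point lies along the path, the transition state is central.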